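The step is drawn as `N#CC[C:8]#[N+:7][S-:5].CC[CH:2]=[C:9](C)C>>CC[C@H:2]1[S:5][N:7]=[C:8](CC#N)[C:9]1(C)C`. In the nitrile sulfide `N#CC[C:8]#[N+:7][S-:5]`, C8 carries a cyanomethyl group and is bonded to N7, which bears the formal positive charge; N7 is bonded in turn to S5, which bears the formal negative charge. In the alkene `CC[CH:2]=[C:9](C)C`, C2 carries an ethyl group and one hydrogen, while C9 carries two methyl groups and no hydrogen. C8-C9 is a new bond, and so is S5-C2, while C9-C2 drops to a single bond and C8-N7 drops from a triple to a double bond. The product `CC[C@H]1SN=C(CC#N)C1(C)C` holds a ring of five atoms. As drawn, from left to right, this step is a 1,3-dipolar cycloaddition of a nitrile sulfide to an alkene.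

How high is the barrier of this step? What becomes of that number when the bare electronic energy gives way to other kinds of energy, and what becomes of it at other levels of theory and in a continuum solvent? A convention comes first. The level is ωB97M-V/def2-TZVP//B3LYP-D3(BJ)/def2-SVP in the gas phase and the energies are given in electronic energy, unless something else is named; a barrier is counted from the separated molecules. On this footing, the saddle point stands at an 8.9 kcal/mol barrier in electronic energy above the separated molecules at ωB97M-V/def2-TZVP//B3LYP-D3(BJ)/def2-SVP in the gas phase.

Zero-point energy is the vibrational energy that a molecule retains even in its lowest vibrational state. With this term included, the calculation arrives at a 9.8 kcal/mol barrier in electronic energy with zero-point energy above the separated molecules at ωB97M-V/def2-TZVP//B3LYP-D3(BJ)/def2-SVP in the gas phase. Enthalpy is the next kind of energy, and it brings a 9.3 kcal/mol barrier in enthalpy above the separated molecules at ωB97M-V/def2-TZVP//B3LYP-D3(BJ)/def2-SVP in the gas phase. Free energy comes in four versions: a harmonic treatment and a treatment of the low modes after Grimme, each at two standard states. The harmonic treatment yields a 23.5 kcal/mol barrier in free energy (harmonic, 1 atm) above the separated molecules at ωB97M-V/def2-TZVP//B3LYP-D3(BJ)/def2-SVP in the gas phase. The treatment of the low modes yields a 23.8 kcal/mol barrier in free energy (low modes after Grimme, 1 atm) above the separated molecules at ωB97M-V/def2-TZVP//B3LYP-D3(BJ)/def2-SVP in the gas phase. With the other standard state, the harmonic treatment has a 21.6 kcal/mol barrier in free energy (harmonic, 1 M) above the separated molecules at ωB97M-V/def2-TZVP//B3LYP-D3(BJ)/def2-SVP in the gas phase. The treatment of the low modes, at that same standard state, has a 22.0 kcal/mol barrier in free energy (low modes after Grimme, 1 M) above the separated molecules at ωB97M-V/def2-TZVP//B3LYP-D3(BJ)/def2-SVP in the gas phase.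

The level of theory is the next thing to vary. Keeping the structures of the saddle point and of the minima on both sides as B3LYP-D3(BJ)/def2-SVP gave them, the barrier in electronic energy above the separated molecules in the gas phase is 3.8 kcal/mol at B3LYP-D3(BJ)/def2-SVP, 9.0 kcal/mol at ωB97X-D/6-311+G(d,p), 10.6 kcal/mol at ωB97X-D/def2-TZVP and 8.9 kcal/mol at ωB97M-V/def2-TZVP. Expressed as a shift, set against B3LYP-D3(BJ)/def2-SVP, ωB97X-D/6-311+G(d,p)//B3LYP-D3(BJ)/def2-SVP raises the barrier, counted from the separated molecules, by 5.2 kcal/mol, both in electronic energy in the gas phase. In the same terms, set against B3LYP-D3(BJ)/def2-SVP, ωB97X-D/def2-TZVP//B3LYP-D3(BJ)/def2-SVP raises the barrier, counted from the separated molecules, by 6.8 kcal/mol, both in electronic energy in the gas phase.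

Solvent enters last, through four continuum treatments. In the calculation, going from the gas phase to a conductor-like polarizable continuum model of acetonitrile at B3LYP-D3(BJ)/def2-SVP, in electronic energy, raises the barrier, counted from the separated molecules, by 2.9 kcal/mol. The second treatment of that solvent is this: going from the gas phase to the SMD (solvation model based on density) continuum model of acetonitrile at B3LYP-D3(BJ)/def2-SVP, in electronic energy, raises the barrier, counted from the separated molecules, by 4.2 kcal/mol. For the other solvent, going from the gas phase to a conductor-like polarizable continuum model of toluene at B3LYP-D3(BJ)/def2-SVP, in electronic energy, raises the barrier, counted from the separated molecules, by 1.5 kcal/mol. Finally, going from the gas phase to the SMD (solvation model based on density) continuum model of toluene at B3LYP-D3(BJ)/def2-SVP, in electronic energy, raises the barrier, counted from the separated molecules, by 3.4 kcal/mol.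

The step ends with a reaction energy in electronic energy between the minima at the two ends of the path at B3LYP-D3(BJ)/def2-SVP in the gas phase that comes to -40.7 kcal/mol. The same path has a reaction energy in electronic energy between the minima at the two ends of the path at ωB97M-V/def2-TZVP//B3LYP-D3(BJ)/def2-SVP in the gas phase that comes to -51.2 kcal/mol.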